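What sits on and next to the reacting atoms? In the reactant `C[CH:6]([OH:4])[C:5](=O)[O:8][CH:2]=[O:7]`, C6 carries a methyl group, a hydrogen and the hydroxyl group O4-H4, and it is bonded to C5. C5 is a carbonyl carbon that also bears O8. O8 links it to C2, the carbon of a formyl group, whose carbonyl oxygen is O7. The two carbonyl carbons therefore share O8 in an anhydride link.

Which molecules does the step connect? As drawn, the step is `C[CH:6]([OH:4])[C:5](=O)[O:8][CH:2]=[O:7]>>C[CH:6]=[O:4].O=[C:5]1[O:8][CH:2]1[OH:7]`.

What changes in this step is this: a carbon-carbon bond forms, a hydrogen-oxygen bond forms, a carbon-carbon bond breaks, a hydrogen-oxygen bond breaks, a carbon-oxygen single bond becomes a double bond and a carbon-oxygen double bond becomes a single bond; the class of this step holds steps that start from one molecule, taken from two public data sets and computed anew, that share one pattern of such changes with it. The class takes in which changing bonds share an atom and leaves out all else in a structure; in size the members go up to 10 non-hydrogen atoms.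

What happens to the carbon skeleton? C6-C5 breaks and C5-C2 forms, which moves C5 from C6 onto the formyl carbon.

Where does the hydrogen go? O4-H4 breaks and O7-H4 forms, which carries H4 from the hydroxyl oxygen to the formyl oxygen. C6-O4 rises to a double bond, and C2-O7 drops to a single bond.

What shape does the transition state have? Six of the seven named atoms form a ring at the saddle point, and the other labelled atom lies outside it.

What is new in the products? One is acetaldehyde, with C6 now a carbonyl carbon. The other has a three-membered ring of C5, O8 and C2, where C5 is a ring carbonyl carbon and C2 now bears a hydrogen and a hydroxyl group.

On geometries from B3LYP-D3(BJ)/def2-SVP throughout: electronic energies in the gas phase, with barriers from the minimum at the reactant end of the path.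

This step's barrier is 74.2 kcal/mol at M06-2X/def2-TZVP and 75.2 kcal/mol at ωB97M-V/def2-TZVP: it moves by +1.0 kcal/mol. The class's own record, 178 steps computed alike: a median move of +0.4 kcal/mol, eight of ten from -0.5 kcal/mol to +2.2 kcal/mol: this step lies inside that span. A small median move, +0.4 kcal/mol: the allowance is what to mind; for a next step computed alike expect the barrier at ωB97M-V/def2-TZVP within 1.8 kcal/mol of its barrier at M06-2X/def2-TZVP plus the class's median: of the steps counted, eight of ten or more bear that out. Taken as it is, this step's barrier at M06-2X/def2-TZVP misses the one at ωB97M-V/def2-TZVP by 1.0 kcal/mol; adding the median gives 74.6 kcal/mol and leaves 0.6 kcal/mol: within the allowance. This step is itself among the 178 steps counted.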